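The bonds to make and the bonds to rework, named by atom label, start from the reaction as drawn: `Br[C:2](=[CH2:4])[CH:9]=[O:3].C1CO[CH:1]=[CH:5]C1>>Br[C:2]1=[CH:9][O:3][C@@H:1]2OCCC[C@@H:5]2[CH2:4]1`. The step drawn here, read from left to right, is a hetero-Diels-Alder reaction of a heterodiene with an alkene. Two bonds form, C4-C5 and O3-C1. The heterodiene is `[CH2:4]=[C:2](Br)[CH:9]=[O:3]`, a chain of three carbons capped by an aldehyde group: O3 is double-bonded to C9, C9 carries one hydrogen and is singly bonded to C2, and C2 is double-bonded to the methylene end, C4. C2 also carries the bromine. The alkene is `[CH:5]1=[CH:1]OCCC1`, a six-membered ring with one oxygen, three methylene groups and the double bond between C1 and C5. Each alkene carbon carries one hydrogen; C1 is also bonded to the ring oxygen, and C5 to a ring methylene. C4-C5 joins the methylene end of the heterodiene to the alkene carbon next to that ring methylene. O3-C1 joins the aldehyde oxygen to the alkene carbon that bears the ring oxygen. C5-C1 drops to a single bond. C4-C2 and C9-O3 each drop to a single bond, and C2-C9 rises to a double bond. Nothing leaves, and the bromine stays on C2. In the calculated transition state the reacting atoms form a ring of six atoms, and the shape is exo. The product, `Br[C:2]1=[CH:9][O:3][C@@H:1]2OCCC[C@@H:5]2[CH2:4]1`, has a new six-membered ring fused to the original ring along C5-C1. C1 now bears two oxygens, O3 and the ring oxygen, and C5 now bears C4. Barriers from the separated molecules, in electronic energy, in the gas phase, on geometries optimised at B3LYP-D3(BJ)/def2-SVP. 13.5 kcal/mol at B3LYP-D3(BJ)/def2-SVP, 16.9 kcal/mol at B3LYP-D3(BJ)/def2-TZVP: this step's barrier moves by +3.4 kcal/mol between the two. Over 153 steps of the class, computed alike, that change has a median of +3.8 kcal/mol; its middle eight tenths run from +3.0 kcal/mol to +4.5 kcal/mol: this step lies inside that span. A next step of this class computed alike: its barrier at B3LYP-D3(BJ)/def2-SVP plus the class's median, give or take 0.8 kcal/mol, is what to expect at B3LYP-D3(BJ)/def2-TZVP: it held in eight of ten or more of these steps. For this step too the sum came within the allowance: 17.3 kcal/mol, 0.4 kcal/mol from its barrier at B3LYP-D3(BJ)/def2-TZVP; without the median added the miss is 3.4 kcal/mol; this step is itself among the 153 steps counted.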